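`c1(cc2n(cnc2cc1)[C@H](C)c1c(c(ccc1Cl)OC)Cl)-c1ccccc1[C@H]1CCCC[N:8]1CCC[CH2:6][Br:2]`

Two bonds are at stake in this step, N8-C6 and C6-Br2: `c1(cc2n(cnc2cc1)[C@H](C)c1c(c(ccc1Cl)OC)Cl)-c1ccccc1[C@H]1CCCC[N:8]1CCC[CH2:6][Br:2]>>c1cc(c(c(Cl)c1OC)[C@H](n1cnc2c1cc(-c1c(cccc1)[C@H]1CCCC[N+:8]13[CH2:6]CCC3)cc2)C)Cl.[Br-:2]`. N8-C6 forms and C6-Br2 breaks. What happens here is a displacement of bromide by an amine of the same chain, which closes a ring. In the reactant N8 is a ring nitrogen carrying three carbons, and one ring carbon next to it bears an aryl group. C6 is the methylene end of the chain on N8, with Br2 on it. In the product N8 carries four carbons and a formal positive charge, and Br2 stands apart as bromide. The product has a new five-membered ring beside the old six-membered one. The rest of the molecule, with its aryl rings, methoxy group and two chlorines, keeps its bonds as drawn.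

What do the two reacting bonds look like at the saddle point? For reference, the computed structures have C6-Br2 at 1.96 Å at the path's reactant end and an N8-C6 distance of 1.53 Å at the end of the path. Between these, the saddle point shows 2.09 Å for N8-C6 and 2.52 Å for C6-Br2 in the transition state. Here bond orders are of Wiberg's kind, from GFN2-xTB. How far has each bond changed at the saddle point? The computed structure shows a bond order of 0.32 for N8-C6 at the saddle point, beside a bond order of 0.54 for C6-Br2.

How high is the barrier? Behind both geometries and energies stands OrbMol v2, a neural network potential. Gas-phase electronic energy is meant, counted from the minimum on the reactant side, except where stated. This step has a barrier that comes to 23.8 kcal/mol. Where does it come out? The computation shows a reaction energy that comes to 5.3 kcal/mol between the minima at either end, with the products together as an ion pair. A single starting conformer stands behind the barrier. The potential approximates ωB97M-V/def2-TZVPD. The uphill reaction energy belongs to the gas phase. A polar solvent stabilises the ammonium and bromide ions, and there such a ring closure runs downhill.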